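Which bonds have to be made and broken in `C[C:2]1=[C:3](F)[CH2:8][C:6](=O)[O:1][CH2:4]1>>C[C:2]([C:3](F)=[CH2:8])=[CH2:4].O=[C:6]=[O:1]`?

C8-C6 and C4-O1 are the two bonds that break. As drawn, from left to right, this step is a retro-hetero-Diels-Alder loss of carbon dioxide from a 3,6-dihydro-2-pyranone to a diene. On the left stands one molecule, `C[C:2]1=[C:3](F)[CH2:8][C:6](=O)[O:1][CH2:4]1`, a six-membered ring with one ring oxygen and a carbonyl group. On the right stand two molecules, the diene `[CH2:4]=[C:2](C)[C:3](=[CH2:8])F` and carbon dioxide, `O=[C:6]=[O:1]`. No pair of atoms that is unbonded on the left is bonded on the right. C6, O1 and the carbonyl oxygen make up carbon dioxide, in which O1-C6 rises to a double bond. In the diene, C8-C3 rises to a double bond, C2-C4 rises to a double bond, and C3-C2 drops to a single bond. C8 and C4 are ring methylene carbons on the left and methylene ends on the right. C3 carries a fluorine and C2 a methyl group.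

Each reaction energy is taken between the separate, relaxed molecules of the two sides; the comparison is of electronic energies in the gas phase; both levels are run on one set of geometries, from B3LYP-D3(BJ)/def2-SVP. The reaction energy of this step is -2.0 kcal/mol at B3LYP/def2-SVP, 1.7 kcal/mol at B3LYP-D3(BJ)/def2-SVP: the reaction energy shifts by +3.7 kcal/mol; so the reaction energy changes sign with the level. Within the class, over 492 counted steps, the median shift is +4.3 kcal/mol, with eight of ten between +3.6 kcal/mol and +5.9 kcal/mol; among those counted, this step lies inside that span. Given a further step of the class, the reaction energy at B3LYP-D3(BJ)/def2-SVP is estimated as the one at B3LYP/def2-SVP plus 4.3 kcal/mol, with a margin of 1.6 kcal/mol, that span's farthest reach from its median; it is the shift's spread that the margin measures: how near either level comes to the true value is another matter. For this step the rule yields -2.0 kcal/mol plus 4.3 kcal/mol, that is 2.3 kcal/mol; at B3LYP-D3(BJ)/def2-SVP the calculation gives 1.7 kcal/mol, 0.6 kcal/mol away, inside the margin.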